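Start with the groups around the reacting atoms in `[H]/[O+]=[C-:5]\[N:9]=[C:2](C)C`. C5 is drawn with a negative formal charge; it holds the protonated oxygen, drawn positive, on one side and N9 on the other. N9 is double-bonded to C2, and C2 carries two methyl groups. The second molecule is dihydrogen, `[H][H]`, with nothing on it but Ha and Hb.

The product is `C[CH:2](C)/[N:9]=[CH:5]/O`. Reading across the arrow, the whole of the dihydrogen ends up in one molecule. C5-Hb forms and C2-Ha forms, while Ha-Hb breaks. C2-N9 drops to a single bond in the drawing, as does the bond from C5 to oxygen, and the double bond is now drawn between N9 and C5. C2 has become an isopropyl carbon, and C5 sits between a hydroxyl group, a hydrogen and the nitrogen. All of this happens in the same step, across the three-atom chain from C5 through N9 to C2.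

For anyone who wants to use such a step, the first question is how high the saddle point lies above the two free molecules. The second is how much that answer depends on the level chosen for the energy. The saddle point and the minima on both sides were optimised at B3LYP-D3(BJ)/def2-SVP; the other levels are single points on those structures. A word on bookkeeping comes before any value: barriers are counted from the separated molecules; unless something else is named they are given in electronic energy, in the gas phase, at B3LYP-D3(BJ)/def2-SVP.

At the geometry's own level the calculation finds a 10.2 kcal/mol barrier in electronic energy above the separated molecules at B3LYP-D3(BJ)/def2-SVP in the gas phase. What comes of the same hybrid with its correction term left off? Here the result is a 13.2 kcal/mol barrier in electronic energy above the separated molecules at B3LYP/def2-SVP//B3LYP-D3(BJ)/def2-SVP in the gas phase, and set against B3LYP-D3(BJ)/def2-SVP, B3LYP/def2-SVP//B3LYP-D3(BJ)/def2-SVP raises the barrier, counted from the separated molecules, by 3.0 kcal/mol, both in electronic energy in the gas phase. Next in line is a different level with another basis set, which yields a 15.3 kcal/mol barrier in electronic energy above the separated molecules at M06-2X/def2-TZVP//B3LYP-D3(BJ)/def2-SVP in the gas phase. For this one, set against B3LYP-D3(BJ)/def2-SVP, M06-2X/def2-TZVP//B3LYP-D3(BJ)/def2-SVP raises the barrier, counted from the separated molecules, by 5.2 kcal/mol, both in electronic energy in the gas phase. The remaining level returns a 13.6 kcal/mol barrier in electronic energy above the separated molecules at ωB97M-V/def2-TZVP//B3LYP-D3(BJ)/def2-SVP in the gas phase. As for its distance from the starting value, set against B3LYP-D3(BJ)/def2-SVP, ωB97M-V/def2-TZVP//B3LYP-D3(BJ)/def2-SVP raises the barrier, counted from the separated molecules, by 3.4 kcal/mol, both in electronic energy in the gas phase.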